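Let me read the two partners as drawn. The alkene `[CH2:1]=[C:5](COC)C(=O)OC` carries an ester group and a methoxymethyl group on C5. C1, at its other end, is a bare methylene. The other partner, `[CH:4]#[N+:6][O-:8]`, runs C4, N6, O8, and C4 bears a hydrogen. In the second member, `C[C:4]#[N+:6][O-:8]`, C4 bears a methyl group. That is the one change. Everything else stays put.

Now the bonds. C4-C1 forms. O8-C5 forms. C1-C5 drops to a single bond, and C4-N6 drops to a double bond. The atoms C4, N6, O8, C5 and C1 close a ring of five. I commit to this much: the changed group sits directly on an atom that gains a bond.

What would a methyl group do there? The forecaster reasoned that methyl on C4 would lift the filled orbital of the nitrile oxide and help the bonding to the alkene. It argued that the same group would steady the linear ground state of the nitrile oxide and make the bending of the carbon-nitrogen-oxygen unit costlier. The forecaster judged that this distortion cost would count for more than the orbital gain. It expected the hydrogen member to have the lower barrier and the methyl member to sit above it by a definite gap.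

As for the energies, the level is ωB97M-V/def2-TZVP//B3LYP-D3(BJ)/def2-SVP in the gas phase and the energies are given in electronic energy, unless something else is named; a barrier is counted from the separated molecules. The blind forecast that the hydrogen member would have the lower barrier does not hold: the barrier in electronic energy above the separated molecules at ωB97M-V/def2-TZVP//B3LYP-D3(BJ)/def2-SVP in the gas phase for the hydrogen member, 12.1 kcal/mol, is higher than that for the methyl member, 10.9 kcal/mol. On the size of the gap, the blind forecast of 1.5 kcal/mol for the gap by which the hydrogen member would lie below the other, both barriers taken in electronic energy above the separated molecules at ωB97M-V/def2-TZVP//B3LYP-D3(BJ)/def2-SVP in the gas phase, came out 2.7 kcal/mol too large. For the swap of hydrogen for methyl on C4, the barrier in electronic energy above the separated molecules at ωB97M-V/def2-TZVP//B3LYP-D3(BJ)/def2-SVP in the gas phase of the methyl member lies 1.2 kcal/mol below that of the hydrogen member.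

Now each transition state in turn. I want the bonds and the charges next. The bond orders are of Wiberg's kind, in the IAO basis and the charges are IAO charges, at B3LYP-D3(BJ)/def2-SVP. Where on the path does each saddle point sit? The transition state is early in both members.

Then the bond at the changed atom, C4-C1, and then O8-C5. I also want the charges on the two alkene carbons, C1 and C5. The two members are about the same in the share of its change in bond order that C4-C1 has made, the share of its change in bond order that O8-C5 has made, the charge on C1 and the charge on C5, all at the transition state.

That leaves C4, the atom with the group on it. In the calculation, the charge on C4 at the transition state of the hydrogen member, -0.13 e, is more negative than that at the transition state of the methyl member, 0.05 e. At the other end of the nitrile oxide sits O8. The optimised structures set a charge of -0.30 e on O8 at the transition state of the hydrogen member beside a charge of -0.32 e on O8 at the transition state of the methyl member.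

Where does the step end? The reaction energy in electronic energy between the separate, relaxed molecules of the two sides at ωB97M-V/def2-TZVP//B3LYP-D3(BJ)/def2-SVP in the gas phase for the hydrogen member, -48.6 kcal/mol, and that for the methyl member, -48.6 kcal/mol, are about the same. One pair of barriers remains. The barrier in electronic energy above the separated molecules at B3LYP-D3(BJ)/def2-SVP in the gas phase for the methyl member, 6.2 kcal/mol, is lower than that for the hydrogen member, 7.3 kcal/mol.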